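`C[C:8]1(C)[CH:6]=[C:9](c2cccc([N+](=O)[O-])c2)[CH:3]=[CH:4][S:2]1>>C[C:8](C)=[CH:6]/[C:9](c1cccc([N+](=O)[O-])c1)=[CH:3]\[CH:4]=[S:2]`

`C[C:8]1(C)[CH:6]=[C:9](c2ccc(Br)cc2)[CH:3]=[CH:4][S:2]1>>C[C:8](C)=[CH:6]/[C:9](c1ccc(Br)cc1)=[CH:3]\[CH:4]=[S:2]`

The two reactions drawn here belong to one class: read from left to right, each is a six-electron ring opening of a 2H-thiopyran, in which the bond from sulfur to the saturated ring carbon breaks, to an open-chain thiocarbonyl compound with a cis middle double bond.

Same in both members: a six-membered ring of one sulfur and five carbons, running S2, C8, C6, C9, C3, C4 and back to S2. C8 is the saturated ring carbon and carries two methyl groups. Ring double bonds are drawn at C6-C9 and C3-C4. The bond changes are also shared. S2-C8 breaks, the ring opens, and no bond forms between atoms that were unbonded. C6-C9 drops to a single bond. C3-C4 drops to a single bond. C8-C6 rises to a double bond. C9-C3 rises to a double bond. S2-C4 rises to a double bond.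

The one thing changed is the aryl group on C9. In the 3-nitrophenyl member, it is a phenyl ring with a nitro group meta to the attachment point. In the 4-bromophenyl member, it is a phenyl ring with a bromine para to that point. Note where C9 sits: two bonds from C8, three bonds from S2, and a direct neighbour of neither.

Products: each member gives an open chain. One end is the dimethyl-bearing C8, double-bonded to C6. The other end is the thiocarbonyl unit, C4 double-bonded to S2. The aryl group stays on C9, inside the chain.

Both levels are asked on one set of geometries, optimised at B3LYP-D3(BJ)/def2-SVP; which barrier is the lower is said only for gaps over 1.0 kcal/mol; the two barriers have one kind of zero: the reactant at its lowest located minimum; all barriers here are electronic energies in the gas phase.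

The 3-nitrophenyl member comes to a barrier of 28.8 kcal/mol at M06-2X/def2-TZVP, the 4-bromophenyl member to one of 30.5 kcal/mol: the two lie 1.7 kcal/mol apart, and the 3-nitrophenyl member has the lower barrier.

At ωB97M-V/def2-TZVP the barrier is 30.1 kcal/mol for the 3-nitrophenyl member and 32.0 kcal/mol for the 4-bromophenyl member: the 3-nitrophenyl member has the lower one, by 1.9 kcal/mol.

The change from M06-2X/def2-TZVP to ωB97M-V/def2-TZVP moves the 3-nitrophenyl member's barrier by +1.3 kcal/mol and the 4-bromophenyl member's by +1.5 kcal/mol; the gap, the 4-bromophenyl member's barrier less the 3-nitrophenyl member's, goes from +1.7 kcal/mol to +1.9 kcal/mol: a move of 0.2 kcal/mol.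

For the 263 pairs counted in this class, which 242 reactions make up, by size, the median move is 1.2 kcal/mol for a barrier and 0.2 kcal/mol for a gap, and eight gaps of ten move by 0.4 kcal/mol or less; where the gap is called at M06-2X/def2-TZVP, in 154 pairs, the order holds at ωB97M-V/def2-TZVP in 148, turns in none and is too close to call in 6; this pair is one of those counted.

For a further pair of this class, the gap at ωB97M-V/def2-TZVP is estimated as the gap at M06-2X/def2-TZVP, plus or minus 0.4 kcal/mol in eight cases of ten; the barriers themselves move at least twice as far: 1.2 kcal/mol in the median against 0.2 kcal/mol; none of these numbers says how accurate either level is.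

With 0.2 kcal/mol, the move of this pair's gap lies within the 0.4 kcal/mol that eight of ten keep; the pair's order holds: the 3-nitrophenyl member has the lower barrier at M06-2X/def2-TZVP and at ωB97M-V/def2-TZVP.

How often such an estimate holds was counted on some computed cases of the class; for further cases it may hold less often.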